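`Cl[C:6]1=[CH:3][CH:9]=[CH:1]C1.FC(F)(F)[CH:2]=[O:5]>>FC(F)(F)[C@H:2]1[C@:6]2(Cl)C[C@@H:1]([CH:9]=[CH:3]2)[O:5]1`

`Cl[C:6]1=[CH:3][CH:9]=[CH:1]C1.C[CH:2]=[O:5]>>C[C@@H:2]1[C@@:6]2(Cl)C[C@H:1]([CH:9]=[CH:3]2)[O:5]1`

Read from left to right, both reactions drawn here are of one class: each is a hetero-Diels-Alder reaction of a diene with a heterodienophile.

The trifluoromethyl member and the methyl member share the same diene, a chlorocyclopentadiene: a five-membered carbon ring with double bonds C6-C3 and C9-C1, a chlorine on C6 and a methylene carbon joining C1 to C6. The partner in each reaction is an aldehyde with the carbonyl group C2-O5 and a hydrogen on C2. The diene's end atoms, C6 and C1, add across the two atoms of that carbonyl group. Two bonds form, C6-C2 and C1-O5. No bond breaks as drawn; C6-C3, C9-C1 and C2-O5 each drop to a single bond, and C3-C9 rises to a double bond. The one group that is changed stands on C2: the trifluoromethyl member has a trifluoromethyl group there, which makes its aldehyde trifluoroacetaldehyde, and the methyl member has a methyl group, which makes its aldehyde acetaldehyde. The new bond C6-C2 ends on that same carbon, so the changed group sits on an atom that gains a bond. Each product is a bicyclic ether with C6 and C1 as bridgeheads, linked by the methylene carbon, by C3 and C9, and by C2 and O5; the chlorine stays on C6 and the changed group on C2.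

Every barrier below is an electronic energy in the gas phase; two barriers that lie 1.0 kcal/mol or less apart count as too close to call; a barrier means, for both members, the height above the separated molecules; each structure is the one optimised at B3LYP-D3(BJ)/def2-SVP, whatever the level of its energy. At B3LYP-D3(BJ)/def2-SVP the barrier is 8.0 kcal/mol for the trifluoromethyl member and 16.8 kcal/mol for the methyl member; between the two lies a gap of 8.8 kcal/mol, the trifluoromethyl member being the lower. For the trifluoromethyl member the barrier at B3LYP-D3(BJ)/def2-TZVP is 13.1 kcal/mol, for the methyl member it is 20.9 kcal/mol: the two lie 7.8 kcal/mol apart, and the trifluoromethyl member has the lower barrier. The change from B3LYP-D3(BJ)/def2-SVP to B3LYP-D3(BJ)/def2-TZVP moves the trifluoromethyl member's barrier by +5.1 kcal/mol and the methyl member's by +4.1 kcal/mol; the gap between the two, counted as the methyl member's barrier less the trifluoromethyl member's, changes from +8.8 kcal/mol to +7.8 kcal/mol, by 1.0 kcal/mol. With 509 pairs of 516 reactions of this class counted, a barrier's move has a median size of 3.8 kcal/mol, a gap's move one of 0.3 kcal/mol, and eight of ten gaps move by no more than 0.9 kcal/mol; 357 of the pairs have a gap that is called at B3LYP-D3(BJ)/def2-SVP: at B3LYP-D3(BJ)/def2-TZVP the order is kept in 334 of these, turned round in 1 and too close to call in 22; this pair is one of those counted. If a further pair of this class is in question, the gap at B3LYP-D3(BJ)/def2-TZVP is usually found within 0.9 kcal/mol of the gap at B3LYP-D3(BJ)/def2-SVP; against a gap's 0.3 kcal/mol, a barrier's own median move is 3.8 kcal/mol: twice as much or more; how true either level is lies outside these numbers. This pair's gap moves by 1.0 kcal/mol, beyond the allowance of 0.9 kcal/mol; the trifluoromethyl member has the lower barrier at B3LYP-D3(BJ)/def2-SVP and at B3LYP-D3(BJ)/def2-TZVP alike: the order holds.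

How often such an estimate holds was counted on some computed cases of the class; for further cases it may hold less often.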